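In the tetrazole `C[n:9]1[n:4][n:2][c:5](-c2ccccc2C2CCC2)[n:1]1` a methyl group sits on N9, and C5 carries a phenyl ring. That phenyl ring bears a cyclobutyl group on the carbon next to its point of attachment. N1 lies between C5 and N9 and carries no group; N4 and N2, the remaining ring atoms, carry none either. The ring as drawn has five members, four nitrogens and one carbon.

The reaction as drawn is `C[n:9]1[n:4][n:2][c:5](-c2ccccc2C2CCC2)[n:1]1>>C[N-:9][N+:1]#[C:5]c1ccccc1C1CCC1.[N:4]#[N:2]`. The step drawn here, read from left to right, is a loss of dinitrogen from a 2,5-disubstituted tetrazole to a nitrile imine.

Two bonds break as drawn, C5-N2 and N9-N4. With these two cuts the ring comes apart into two fragments. N4 and N2 leave as `[N:4]#[N:2]`, and N9, N1 and C5 stay joined in `C[N-:9][N+:1]#[C:5]c1ccccc1C1CCC1`, which keeps the methyl group on N9 and the phenyl ring on C5. On the product side C5-N1 and N4-N2 are drawn as triple bonds, with a formal negative charge on N9 and a formal positive charge on N1. What the drawing leaves open is the energy of this change and the place of the transition state on the path.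

For the discussion of this case, barriers are counted from the minimum at the reactant end of the path; unless something else is named they are given in electronic energy, in the gas phase, at B3LYP-D3(BJ)/def2-SVP. Throughout, the bond orders are of Wiberg's kind, in the IAO basis. The path has a single stage.

C5-N2 and N9-N4 are the two bonds to watch on the climb. 24% into the stretch of the path in which the bonds change, the electronic energy at B3LYP-D3(BJ)/def2-SVP in the gas phase stands at 28.8 kcal/mol above the minimum at the reactant end of the path; C5-N2 is 1.43 Å long (bond order 1.09), N9-N4 is 1.80 Å long (0.76).

Where on the path does the transition state lie? The transition state comes at 53% of the stretch of the path in which the bonds change.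

How far have the two breaking bonds come there, judged by their bond orders? The two breaking bonds have made 68% of their change in bond order at the transition state, on average: by that measure (under 40% early, over 60% late) it is late; where it lies on the way, in per cent of the stretch, is another measure.

How high does the transition state stand? The calculation finds a barrier of 42.2 kcal/mol in electronic energy above the minimum at the reactant end of the path at B3LYP-D3(BJ)/def2-SVP in the gas phase. Beside it stands a barrier of 49.4 kcal/mol in electronic energy above the minimum at the reactant end of the path at ωB97M-V/def2-TZVP//B3LYP-D3(BJ)/def2-SVP in the gas phase.

At the transition state itself, the atoms to look at are once again C5 and N2, then N9 and N4. 53% into the stretch of the path in which the bonds change, the electronic energy at B3LYP-D3(BJ)/def2-SVP in the gas phase stands at 42.2 kcal/mol above the minimum at the reactant end of the path; C5-N2 is 1.83 Å long (bond order 0.51), N9-N4 is 2.11 Å long (0.35).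

The point at 53% of that stretch is not the path's end: its energy stands 20.4 kcal/mol above the minimum at the product end of the path. For the step as a whole, the calculation gives a 21.8 kcal/mol reaction energy in electronic energy between the minima at the two ends of the path at B3LYP-D3(BJ)/def2-SVP in the gas phase.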